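The structures in `COC/[CH:5]=[CH:2]/[CH:6]=[CH2:9].CCOC(=O)[C:7]#[CH:3]>>CCOC(=O)[C:7]1=[CH:3][CH2:9][CH:6]=[CH:2][C@H:5]1COC` carry their groups at or beside the reacting ends. A methoxymethyl group sits on C5, the far end of a chain of four carbons, C5, C2, C6 and C9, with double bonds at C5-C2 and C6-C9. C9 is a bare methylene end. The second molecule is an alkyne: its C7 bears an ethyl ester group, and its C3 bears only hydrogen. Reading across the arrow, two bonds form, C9-C3 and C5-C7, and the six carbons C7, C3, C9, C6, C2 and C5 make up a new ring. C6-C2 rises to a double bond, while C9-C6 and C2-C5 drop to single bonds. C3-C7, a triple bond on the left, stands as a ring double bond on the right, with the ester group still on C7 and the methoxymethyl group on the neighbouring ring carbon C5.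

The step drawn here, read from left to right, is a Diels-Alder reaction with an alkyne as the dienophile.

Turning an acyl group about its bond to the alkyne carbon can give more than one saddle point, and only one of them is given here, so its barrier is not shown to be the lowest; in a check of twelve reactions of ester and ketone alkynes (b3lyp-d3bj with def2-svp, three starts each, one group turned) two or three were found, the next about as high as the lowest on ten.

From these structures, one would expect the single ester group to activate the alkyne, but one would also expect such an alkyne to react less readily than the corresponding alkene. The forecaster reasoned that the diene must adopt its s-cis conformation at a small cost. The methoxymethyl group was thought to donate only weakly and to give a small gain in rate. For the energy of the whole step, the forecaster argued that one pi bond of the alkyne and one of the diene would give way to two sigma bonds. It reasoned that alkyne cases should release more energy than many alkene cases, but mistakenly put this down to a linear alkyne unit passing into a flexible ring; the real cause lies in the strengths of the pi bond lost and the sigma bonds formed.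

In the optimised transition state, the reacting atoms form a ring of six atoms. For the energies from here on, the level is ωB97M-V/def2-TZVP//B3LYP-D3(BJ)/def2-SVP in the gas phase, the energies are given in electronic energy and a barrier is counted from the separated molecules, unless something else is named. The calculation yields a barrier that comes to 18.1 kcal/mol in electronic energy above the separated molecules at ωB97M-V/def2-TZVP//B3LYP-D3(BJ)/def2-SVP in the gas phase. On the height of this saddle point, the blind forecast of 21.0 kcal/mol for the barrier in electronic energy above the separated molecules at ωB97M-V/def2-TZVP//B3LYP-D3(BJ)/def2-SVP in the gas phase came out 2.9 kcal/mol too high.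

With zero-point energy, the same saddle point stands at a barrier that comes to 19.4 kcal/mol in electronic energy with zero-point energy above the separated molecules at ωB97M-V/def2-TZVP//B3LYP-D3(BJ)/def2-SVP in the gas phase. Enthalpy gives a barrier that comes to 18.8 kcal/mol in enthalpy above the separated molecules at ωB97M-V/def2-TZVP//B3LYP-D3(BJ)/def2-SVP in the gas phase. The barrier, counted from the separated molecules, moves by 0.7 kcal/mol when enthalpy takes the place of electronic energy at B3LYP-D3(BJ)/def2-SVP in the gas phase: the two values count as about the same.

The free energy of activation is the difference in Gibbs free energy between the saddle point and the separated molecules, at a stated temperature and standard state. On that footing the calculation arrives at a barrier that comes to 32.4 kcal/mol in free energy (harmonic, 1 atm) above the separated molecules at ωB97M-V/def2-TZVP//B3LYP-D3(BJ)/def2-SVP in the gas phase. Read against the electronic energy, the barrier, counted from the separated molecules, rises by 14.3 kcal/mol when free energy (harmonic, 1 atm) takes the place of electronic energy at B3LYP-D3(BJ)/def2-SVP in the gas phase. Treating the low modes differently yields a barrier that comes to 33.5 kcal/mol in free energy (low modes after Grimme, 1 atm) above the separated molecules at ωB97M-V/def2-TZVP//B3LYP-D3(BJ)/def2-SVP in the gas phase. Changing the standard state yields a barrier that comes to 30.5 kcal/mol in free energy (harmonic, 1 M) above the separated molecules at ωB97M-V/def2-TZVP//B3LYP-D3(BJ)/def2-SVP in the gas phase. With both changes the step has a barrier that comes to 31.6 kcal/mol in free energy (low modes after Grimme, 1 M) above the separated molecules at ωB97M-V/def2-TZVP//B3LYP-D3(BJ)/def2-SVP in the gas phase.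

Next comes the level of theory. With the saddle point and the minima on both sides kept as optimised at B3LYP-D3(BJ)/def2-SVP, the barrier in electronic energy above the separated molecules in the gas phase comes to 9.5 kcal/mol at B3LYP-D3(BJ)/def2-SVP, 13.7 kcal/mol at B3LYP-D3(BJ)/def2-TZVP, 18.0 kcal/mol at M06-2X/def2-TZVP, 14.3 kcal/mol at ωB97X-D/def2-SVP and 18.1 kcal/mol at ωB97M-V/def2-TZVP. Taken one at a time, in electronic energy in the gas phase, the change from B3LYP-D3(BJ)/def2-SVP to B3LYP-D3(BJ)/def2-TZVP//B3LYP-D3(BJ)/def2-SVP raises the barrier, counted from the separated molecules, by 4.2 kcal/mol. In electronic energy in the gas phase, the change from B3LYP-D3(BJ)/def2-SVP to ωB97X-D/def2-SVP//B3LYP-D3(BJ)/def2-SVP raises the barrier, counted from the separated molecules, by 4.8 kcal/mol. In electronic energy in the gas phase, the change from B3LYP-D3(BJ)/def2-SVP to M06-2X/def2-TZVP//B3LYP-D3(BJ)/def2-SVP raises the barrier, counted from the separated molecules, by 8.5 kcal/mol.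

The step leads to a -63.7 kcal/mol reaction energy in electronic energy between the minima at the two ends of the path at B3LYP-D3(BJ)/def2-SVP in the gas phase. The path also has a -64.0 kcal/mol reaction energy in electronic energy between the minima at the two ends of the path at ωB97M-V/def2-TZVP//B3LYP-D3(BJ)/def2-SVP in the gas phase. The separate molecules show a -69.9 kcal/mol reaction energy in electronic energy between the separate, relaxed molecules of the two sides at ωB97M-V/def2-TZVP//B3LYP-D3(BJ)/def2-SVP in the gas phase. The blind forecast of -41.0 kcal/mol for the reaction energy in electronic energy between the separate, relaxed molecules of the two sides at ωB97M-V/def2-TZVP//B3LYP-D3(BJ)/def2-SVP in the gas phase came out 28.9 kcal/mol too high.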